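`CC(C)(c1ccc(F)cc1)[C:3]#[CH:7].C[S:6][OH:2]`

C3-H2 and C7-S6 to make, O2-H2 to break: that is the list for `CC(C)(c1ccc(F)cc1)[C:3]#[CH:7].C[S:6][OH:2]>>CC(C)(c1ccc(F)cc1)/[CH:3]=[CH:7]/[S@:6](C)=[O:2]`.

The step drawn here, read from left to right, is a syn addition of a sulfenic acid to an alkyne over five centres, giving the vinyl sulfoxide.

The alkyne `[CH:7]#[C:3]C(C)(C)c1ccc(F)cc1` is a terminal one. C7 is its end carbon and carries a hydrogen of its own. C3 is the inner carbon, bonded to a quaternary carbon that bears two methyl groups and a para-fluorophenyl ring. The fluorine stands on the ring position opposite that quaternary carbon. The partner `C[S:6][OH:2]` is methanesulfenic acid. S6 has two single bonds as drawn, one to a methyl carbon and one to O2, and O2 carries H2 as its sole hydrogen. Neither drawing has a formal charge. Five atoms take part in the changes: C3 and C7 from the alkyne, S6, O2 and H2 from the acid. C3-C7 is a triple bond in the alkyne and a double bond in the product. In the product, C3 bears the former H2 and the quaternary carbon, and C7 bears S6 and its own hydrogen. The sulfur-oxygen link, drawn single in the acid, is drawn double there, and S6, now with three neighbours, the methyl carbon, O2 and C7, is drawn as a stereocentre. Across the new double bond, S6 and the quaternary carbon are drawn on opposite sides.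

In this class two molecules meet at the saddle point; level, geometries and harmonic frequencies: B3LYP-D3(BJ)/def2-SVP; ideal gases, 298.15 K, 1 atm each; barriers count from the separated molecules. A Gibbs free energy of activation adds to the electronic barrier the changes in zero-point energy, thermal enthalpy and, times minus the temperature, entropy. This step shows 9.1 kcal/mol as electronic barrier and 19.8 kcal/mol in free energy, hence a correction of +10.7 kcal/mol. +12.6 kcal/mol is the entropy term by itself: where two molecules moved and turned freely, one unit does so at the saddle point, and the rest has become vibration. The class is counted over 338 steps: their median correction is +10.7 kcal/mol, and four in five of them fall between +9.4 kcal/mol and +12.2 kcal/mol; the step told here lies inside that range. Once 10.7 kcal/mol was added, the electronic barrier came within the margin, 1.5 kcal/mol, of the barrier in free energy in at least four of five counted steps; estimate a further step likewise. Here: 9.1 kcal/mol plus 10.7 kcal/mol makes 19.8 kcal/mol, against 19.8 kcal/mol computed: 0.0 kcal/mol apart, inside the margin.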